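`COc1cccc(C[C:7]#[CH:2])c1.C[S:5][OH:8]`

Start with what sits on the reacting atoms, as you can read it from the drawing. C2 is the terminal alkyne carbon and carries one hydrogen. Its neighbour C7 carries a methylene group, and that methylene group links to a benzene ring with a methoxy group in the meta position. In the partner, S5 carries a methyl group and O8, and O8 carries H8. Here is the reaction: `COc1cccc(C[C:7]#[CH:2])c1.C[S:5][OH:8]>>COc1cccc(C[C:7](=[CH2:2])[S@@:5](C)=[O:8])c1`. As drawn, from left to right, this step is a syn addition of a sulfenic acid to an alkyne over five centres, giving the vinyl sulfoxide. Which bonds change between these named atoms? C2-H8 forms and O8-H8 breaks: H8 leaves oxygen for the terminal carbon. What joins the two molecules? C7-S5 forms, a new bond between the inner alkyne carbon and sulfur. And the carbon-carbon link? C2-C7, drawn triple in the alkyne, is drawn double in the product. What is new in the product? C2 is a methylene end with two hydrogens, C7 bears S5 beside its methylene group, and S5 bears the methyl group, C7 and a doubly bonded O8. Counted from the separated molecules: electronic energies, gas phase, geometries from B3LYP-D3(BJ)/def2-SVP throughout. This step's barrier reads 13.2 kcal/mol at B3LYP/def2-SVP and 2.9 kcal/mol at B3LYP-D3(BJ)/def2-SVP, a move by -10.3 kcal/mol. The median move among 338 steps of its class computed alike is -6.4 kcal/mol; between -9.1 kcal/mol and -5.1 kcal/mol fall eight of ten moves: this step lies under the lower end of that span. For a next step of this class computed alike, add the class's median to its barrier at B3LYP/def2-SVP and allow 2.7 kcal/mol either way for the barrier at B3LYP-D3(BJ)/def2-SVP: in the class itself that held for eight of ten or more of the steps. Left as it stands, this step's 13.2 kcal/mol at B3LYP/def2-SVP lies 10.3 kcal/mol from its barrier at B3LYP-D3(BJ)/def2-SVP; the sum with the median is 6.8 kcal/mol, 3.9 kcal/mol the distance left: outside the allowance. This step is one of the 338 steps counted.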